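What could the forecaster see? I start there. It saw the two drawn molecules, the product, and which bonds change. It saw no energy, no length, no bond order.

I read the same drawings. Partner A is `C=C[C:3]#[N+:9][O-:1]`, which bears O1, C3 and N9, and partner B is `[CH2:2]=[CH:7]SC`, which bears C2 and C7. The product is `C=C[C:3]1=[N:9][O:1][C@@H:7](SC)[CH2:2]1`, a ring of five atoms as drawn. Two new bonds are needed. C3-C2 forms. O1-C7 forms. C7 carries the methylthio group, and C2 is the methylene end of the alkene. C3 carries a vinyl group.

Now the forecaster's reasoning, in brief. The forecaster reasoned that the sulfur lone pair would make C2 the nucleophilic end of the alkene. It thought that C3 would be the better electrophilic end of its partner. From that it expected the carbon-carbon contact to be the shorter of the two forming bonds at the saddle point. It expected the carbon-oxygen contact to be noticeably longer, and it thought that the methylthio group on C7 would add some reluctance at that end.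

On the barrier, the forecaster reasoned that additions of this kind onto plain alkenes would cost little enthalpy. It thought that the vinyl group would stabilise its partner somewhat and that this would push the barrier up a touch. It expected the alkene partner to compensate through a good match. It assumed that the complex of the two molecules would already lie below the separated ones.

On the look of the saddle point, the forecaster expected both forming bonds to be still long. It expected a strong release of heat as well, and it concluded that the saddle point would be reactant-like.

That is all it had. Now I go through the calculation, one item at a time.

Geometry comes before energy. The optimised saddle point has the reacting atoms in a ring of five, with a single imaginary frequency of 384i cm-1. I look at the carbon-carbon contact and find a C3-C2 distance of 2.20 Å at the transition state. The forecast of 2.20 Å for C3-C2 came out exactly right, which counts as a hit.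

Next the carbon-oxygen contact. The same structure shows an O1-C7 distance of 2.54 Å. For this length, the forecast of 2.50 Å for O1-C7 came out 0.04 Å too short, which counts as a hit.

How far have the bonds come? I need a convention for that: charges are IAO charges and bond orders are Wiberg bond orders in the IAO basis, at B3LYP-D3(BJ)/def2-SVP. With it, C3-C2 stands at 30% of its change in bond order at the transition state, and O1-C7 stands at 16% of its change in bond order. Over both, the two forming bonds have made 23% of their change in bond order on average. On where the saddle point lies, the blind forecast that the transition state would be early holds: the transition state is early.

Energies remain. I fix the convention once: unless something else is named, an energy here is an enthalpy at ωB97M-V/def2-TZVP on geometries from B3LYP-D3(BJ)/def2-SVP in the gas phase, and a barrier is counted from the complex of the two partners. The far end of the path comes with a reaction energy of -44.8 kcal/mol in enthalpy between the minima at the two ends of the path at ωB97M-V/def2-TZVP//B3LYP-D3(BJ)/def2-SVP in the gas phase. What does the climb cost? The computed answer is a barrier of 15.5 kcal/mol in enthalpy above the complex of the two partners at ωB97M-V/def2-TZVP//B3LYP-D3(BJ)/def2-SVP in the gas phase. The blind forecast of 11.0 kcal/mol for the barrier in enthalpy above the complex of the two partners at ωB97M-V/def2-TZVP//B3LYP-D3(BJ)/def2-SVP in the gas phase came out 4.5 kcal/mol too low.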